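The question: how high is the barrier for turning `[CH2:6]=[CH:5][C@H:7](C)[O:1][C:2](=[NH:4])C(Cl)(Cl)Cl` into `C/C=C\CNC(=O)C(Cl)(Cl)Cl`, and what does the transition state of this step look like?

The forecaster thought at once of a concerted sigmatropic shift of an allylic imidate into an allylic amide. In the drawing, O1 links C7 to C2. C7 also carries the methyl group and the alkene carbon C5, which is doubly bonded to C6. C2 carries the trichloromethyl group and is doubly bonded to N4. Between the two structures O1-C7 breaks and N4-C6 forms. C2-O1 rises to a double bond and N4-C2 drops to a single bond, while C7-C5 rises to a double bond and C5-C6 drops to a single bond. The six atoms O1, C2, N4, C6, C5 and C7 form the ring of the transition state, a chair.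

The forecaster reasoned that an amide carbonyl would be considerably more stable than an imidate, so the step should run strongly downhill. It thought that the trichloromethyl group on C2 would make the carbon-oxygen bond more willing to release. The forecaster argued that so strongly exothermic a pericyclic step should have a roughly symmetric transition state and not a strongly late one. The forecaster reasoned that the methyl-substituted C7 would loosen its bond to O1 somewhat ahead of N4 attaching to the primary C6. The forecaster concluded that the transition state would be central. It expected the forming N4-C6 bond to be slightly longer there than the breaking O1-C7 bond. The forecaster judged that the methyl group on C7 would bring a mild penalty in the chair and that this would push the barrier up. The forecaster assumed that the barrier would be that of an intramolecular six-membered pericyclic shift plus that penalty.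

Now to the calculation, beginning with the saddle point itself, which has a single imaginary frequency of 386i cm-1. The bond to be cleaved starts with O1-C7 at 1.44 Å at the reactant end of the path, and the saddle point has O1-C7 at 2.00 Å at the transition state. The forecast of 2.02 Å for O1-C7 was 0.02 Å too long, which counts as a hit. The new bond ends with N4-C6 at 1.46 Å at the product end of the path, and the optimised structure of the saddle point has N4-C6 at 2.25 Å at the transition state. The forecast of 2.10 Å for N4-C6 was 0.15 Å too short, which counts as a hit.

The next matter is how far the bonds have come, and here bond orders are Wiberg bond orders in the IAO basis and charges are IAO charges, at B3LYP-D3(BJ)/def2-SVP. The saddle point has an N4-C6 bond order of 0.27 at the transition state and an O1-C7 bond order of 0.35. The carbon-oxygen and carbon-nitrogen pair around C2 shows a C2-O1 bond order of 1.40 and an N4-C2 bond order of 1.57, and the three-carbon unit shows a C7-C5 bond order of 1.35 and a C5-C6 bond order of 1.56. N4-C6 has made 28% of its change in bond order, and O1-C7 has made 61% of its change in bond order. The two forming and breaking bonds have made 45% of their change in bond order on average. The blind forecast that the transition state would be central holds: the transition state is central. O1-C7 is further along than N4-C6 at the transition state. The motion across the saddle point divides between the two bonds: of the stretching of the two forming and breaking bonds in the imaginary mode, O1-C7 makes up 52%. As for the course of the step, the path runs in one stage.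

The energies remain, and energies are given in electronic energy at ωB97M-V/def2-TZVP//B3LYP-D3(BJ)/def2-SVP in the gas phase, unless something else is named, and a barrier is counted from the minimum at the reactant end of the path. The step comes with a reaction energy of -15.3 kcal/mol in electronic energy between the minima at the two ends of the path at ωB97M-V/def2-TZVP//B3LYP-D3(BJ)/def2-SVP in the gas phase. The climb to the saddle point comes out as a 37.4 kcal/mol barrier in electronic energy above the minimum at the reactant end of the path at ωB97M-V/def2-TZVP//B3LYP-D3(BJ)/def2-SVP in the gas phase. The blind forecast of 29.0 kcal/mol for the barrier in electronic energy above the minimum at the reactant end of the path at ωB97M-V/def2-TZVP//B3LYP-D3(BJ)/def2-SVP in the gas phase was 8.4 kcal/mol too low.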